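Let us put both molecules on the board and read off what sits where. On the left we draw `BrC=[C:1]=[O:3]`. A bromine atom sits on its terminal carbon, and next to that carbon stands C1, the central ketene carbon, doubly bonded to O3. On the right we draw `CO[C:6](C)=[C:2]=O`. A methoxy group and a methyl group both sit on the terminal carbon C6, and its neighbour C2 is the central ketene carbon, which carries the carbonyl oxygen.

The molecule we are heading for is `CO[C@:6]1(C)/[C:1](=C/Br)[O:3][C:2]1=O`. As drawn, it holds a four-membered ring with one oxygen atom in it. Reading around that ring, we pass C6, C1, O3, C2 and come back to C6. Two bonds form, C6-C1 and C2-O3. On the drawn structures C6-C2 drops to a single bond, and C1-O3 drops to a single bond as well. The carbon that bears the bromine stays outside the ring, doubly bonded to C1.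

The step drawn here, read from left to right, is a [2+2] cycloaddition of two ketenes to a 4-alkylidene beta-lactone (the diketene type).

What should these groups do? The forecaster reasoned that the methoxy group and the methyl group would push electron density onto C6, but was mistaken about the methoxy group, which donates toward the far carbon C2; C6 is nucleophilic because of the ketene oxygen. It reasoned that the bromine would pull density away and leave C1 strongly electrophilic. On that reasoning, the first contact should be C6 reaching toward C1. The forecaster pictured O3 swinging onto C2 only once that first bond was largely developed. It concluded that C2-O3 would close after the transition state, and that the path would run in two stages through a single saddle point. The forecaster judged that the transition state would be central. On the height of the climb, it expected the supposed push on C6 and the pull on C1 to make the barrier smaller than for plain ketene, and it expected the ring closure and the crossing of the two cumulenes to keep the barrier up.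

Now we turn to the calculation and walk the path from the reactant end. Barriers are counted from the complex of the two partners; unless something else is named they are given in electronic energy, in the gas phase, at B3LYP-D3(BJ)/def2-SVP. Bond orders are Wiberg bond orders in the IAO basis.

How high is the saddle point? The calculation arrives at a barrier in electronic energy above the complex of the two partners at B3LYP-D3(BJ)/def2-SVP in the gas phase that comes to 13.7 kcal/mol. Beside that number we write a barrier in electronic energy above the complex of the two partners at ωB97M-V/def2-TZVP//B3LYP-D3(BJ)/def2-SVP in the gas phase that comes to 13.6 kcal/mol. The blind forecast of 22.0 kcal/mol for the barrier in electronic energy above the complex of the two partners at B3LYP-D3(BJ)/def2-SVP in the gas phase was 8.3 kcal/mol too high.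

Where on the path does this saddle point lie? The transition state lies at 31% of the stretch of the path in which the bonds change. We look at the two new bonds at that spot. At the transition state, C2-O3 is less advanced than C6-C1. The blind forecast that the transition state would be central does not hold: judged by how far the bond changes have come, the transition state is early.

Next we stop on the other side of the saddle point and read the same two bonds again, with their lengths and bond orders side by side on the board. At 49% of the stretch of the path in which the bonds change the electronic energy at B3LYP-D3(BJ)/def2-SVP in the gas phase is 10.0 kcal/mol above the complex of the two partners, with C6-C1 at 1.58 Å (bond order 0.81), C2-O3 at 2.32 Å (0.23).

Do the two new bonds change together, or one after the other? For each new bond we mark one place along the stretch. C6-C1 reaches half of its change at 29% of the stretch of the path in which the bonds change, and C2-O3 reaches half of its change at 69% of that stretch. The blind forecast that C6-C1 would change before C2-O3 along the path holds: along the path C6-C1 changes before C2-O3.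

That leaves the overall shape of the path. The forecast that the path would run in two stages does not hold: the path runs in one stage.

We make one last stop on the stretch and look at the same pair of bonds. At 99% of the stretch of the path in which the bonds change the electronic energy at B3LYP-D3(BJ)/def2-SVP in the gas phase is 20.4 kcal/mol below the complex of the two partners, with C6-C1 at 1.51 Å (bond order 0.92), C2-O3 at 1.43 Å (0.91). At 99% of that stretch the path is not yet at its end: the energy there lies 12.4 kcal/mol above the minimum at the product end of the path. The step as a whole comes out with a reaction energy in electronic energy between the minima at the two ends of the path at B3LYP-D3(BJ)/def2-SVP in the gas phase that comes to -32.8 kcal/mol.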